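`O=C1C=C(F)C(=O)[CH:2]=[CH:5]1.C[C:10](=[O:12])[O:9][OH:1]`
`O=C1C=CC(=O)[CH:8]=[C:3]1F.C[C:10](=[O:12])[O:9][OH:1]`

Look at the quinone `O=C1C=CC(=O)C(F)=C1` with me before anything else. You see a six-membered ring with two carbonyl groups across from each other and two carbon-carbon double bonds between them. Each alkene carbon sits next to a carbonyl carbon. What tells the two double bonds apart? One of them, C2-C5, carries a hydrogen at each end. In the other, C3-C8, fluorine stands on C3 and a hydrogen on C8. The partner is the peracid `C[C:10](=[O:12])[O:9][OH:1]`, whose terminal oxygen O1 is bonded to H1 and to O9, while O9 is attached to the carbonyl carbon C10, which is doubly bonded to O12.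

Here is the fork. On path 1, written with labels as `O=C1C=C(F)C(=O)[CH:2]=[CH:5]1.C[C:10](=[O:12])[O:9][OH:1]>>O=C1C=C(F)C(=O)[C@@H:2]2[C@H:5]1[O:1]2.C[C:10]([OH:12])=[O:9]`, O1 is handed to the unsubstituted double bond: C5-O1 and C2-O1 form, and C5-C2 drops to a single bond. On path 2, written as `O=C1C=CC(=O)[CH:8]=[C:3]1F.C[C:10](=[O:12])[O:9][OH:1]>>O=C1C=CC(=O)[C@H:8]2[C@:3]1(F)[O:1]2.C[C:10]([OH:12])=[O:9]`, O1 goes to the fluorinated double bond: C3-O1 and C8-O1 form, and C3-C8 drops to a single bond. Everything on the peracid side is shared. O1-O9 breaks, O1-H1 breaks, H1-O12 forms, C10-O9 rises to a double bond, C10-O12 drops to a single bond, and acetic acid `CC(=O)O` leaves. The products are the epoxides `O=C1C(F)=CC(=O)[C@@H]2O[C@H]12` and `O=C1C=CC(=O)[C@@]2(F)O[C@@H]12`.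

Which way would you bet from the drawings alone? The forecaster reasoned that the oxygen transfer is electrophilic, so the barrier should depend on how much electron density the attacked double bond has to offer. It thought that fluorine would pull density out of its double bond more than its lone pairs would give back. It also expected the fluorine to get in the way of the approaching oxygen, and it expected repulsion between the lone pairs of fluorine and those of the ring oxygen in the new oxirane. The forecaster expected that path 1 would have the lower barrier.

A word on conventions: barriers are counted from the separated molecules; unless something else is named they are given in electronic energy, in the gas phase, at ωB97M-V/def2-TZVP//B3LYP-D3(BJ)/def2-SVP. On the two barriers, the blind forecast that path 1 would have the lower barrier does not hold: the barrier in electronic energy above the separated molecules at ωB97M-V/def2-TZVP//B3LYP-D3(BJ)/def2-SVP in the gas phase on path 1, 29.9 kcal/mol, and that on path 2, 30.4 kcal/mol, are about the same. In the calculation, the barrier in electronic energy above the separated molecules at ωB97M-V/def2-TZVP//B3LYP-D3(BJ)/def2-SVP in the gas phase of path 2 and that of path 1 lie 0.5 kcal/mol apart, which counts as about the same. As for a choice between them, path 1 and path 2 lie too close to name a winner.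

Now step into the transition states. You need one more convention here: charges are IAO charges and bond orders are Wiberg bond orders in the IAO basis, at B3LYP-D3(BJ)/def2-SVP. Where along the way do the saddle points sit? The computed structures say that the transition state is early in both paths. What do they share beyond that? By the same analysis, the two paths are about the same in the mean share of their change in bond order that the several forming and breaking bonds have made, the charge on O1, the charge on H1, the charge on O9, the charge on O12 and the synchronicity, all at the transition state.

How do the bonds line up on path 1? There, O1-O9 and C5-O1 are about equally far along at the transition state of path 1, and at the transition state of path 1, O1-O9 is further along than O1-H1. For the proton relay, H1-O12 and O1-H1 are about equally far along at the transition state of path 1. And on path 2? You find that O1-O9 is further along than C8-O1 at the transition state of path 2, and at the transition state of path 2, C3-O1 is further along than O1-H1. The proton relay again: at the transition state of path 2, H1-O12 and O1-H1 are about equally far along.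

Where do the two saddle points differ? Look at the carbons that receive O1. Path 1 shows C5 with a charge of -0.04 e at the transition state of path 1 and C2 with a charge of -0.10 e. Path 2 shows C3 with a charge of 0.38 e at the transition state of path 2 and C8 with a charge of -0.15 e.

What about the product side? For the two epoxides with their acetic acid, the reaction energy in electronic energy between the separate, relaxed molecules of the two sides at ωB97M-V/def2-TZVP//B3LYP-D3(BJ)/def2-SVP in the gas phase on path 1, -43.7 kcal/mol, is higher than that on path 2, -46.3 kcal/mol.

One last check, at the level of the geometries themselves: the barrier in electronic energy above the separated molecules at B3LYP-D3(BJ)/def2-SVP in the gas phase on path 1, 17.7 kcal/mol, and that on path 2, 17.3 kcal/mol, are about the same.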